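Let us look at what sits on the reacting atoms in `[CH:8]#[N+:7][S-:4].CN(C)C(=O)[C:5]#[N:3]>>CN(C)C(=O)[c:5]1[s:4][n:7][cH:8][n:3]1`. On the left, C8 carries one hydrogen and is drawn triple-bonded to N7. N7 bears a formal positive charge and is joined to S4, which bears a formal negative charge. In the other molecule, C5 is triple-bonded to N3, and C5 sits directly on the carbonyl carbon of the dimethylamide group. N3 carries no substituent at all. Partner A is `[CH:8]#[N+:7][S-:4]`, which bears S4, N7 and C8, and partner B is `CN(C)C(=O)[C:5]#[N:3]`, which bears N3 and C5.

The step drawn here, read from left to right, is a 1,3-dipolar cycloaddition of a nitrile sulfide to a nitrile.

The product holds a five-membered ring. Going round it from C5, we meet S4, N7, C8 and N3, and the dimethylamide group stays on C5. Two bonds form, C8-N3 and S4-C5, and nothing drawn on the left is lost outright. C8-N7 and N3-C5, each a triple bond on the left, are ring bonds on the right.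

So we have questions for the board. What does the path look like between these two ends? What does its saddle point look like? Which partner gives electrons, and what does it cost to bend each partner into shape? How high is the climb, and where does the step end?

The path has a single stage. The saddle point has a single imaginary frequency of 353i cm-1, and the optimised structure there has lengths of 2.02 Å for C8-N3 and 2.73 Å for S4-C5 at the transition state. In the ring of the product we find C8-N3 measuring 1.37 Å at the product end of the path and S4-C5 measuring 1.74 Å.

Now for the bonds themselves. Charges are IAO charges and bond orders are Wiberg bond orders in the IAO basis, at B3LYP-D3(BJ)/def2-SVP. C8-N3 stands at 25% of its change in bond order at the transition state, and S4-C5 stands at 18% of its change in bond order. On average the two forming bonds stand at 21% of their change in bond order. The two drawn triple bonds at this point show a C8-N7 bond order of 2.26 and an N3-C5 bond order of 2.59. The saddle point is early.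

Which way do the electrons go? For the frontier orbitals, the gap from the HOMO of partner A to the LUMO of partner B at B3LYP-D3(BJ)/def2-SVP, 4.8 eV, is smaller than the gap from the HOMO of partner B to the LUMO of partner A at B3LYP-D3(BJ)/def2-SVP, 6.8 eV.

Now we turn to energies. The level is ωB97M-V/def2-TZVP//B3LYP-D3(BJ)/def2-SVP in the gas phase and the energies are given in electronic energy with zero-point energy, unless something else is named; a barrier is counted from the complex of the two partners. For the bending of the two partners, the electronic distortion energy of partner A at B3LYP-D3(BJ)/def2-SVP in the gas phase, 14.4 kcal/mol, is larger than that of partner B, 2.9 kcal/mol. Across the pair we have an electronic interaction energy of -15.7 kcal/mol between the two distorted partners at the transition state at B3LYP-D3(BJ)/def2-SVP in the gas phase.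

How high is the climb, then? The calculation gives a barrier in electronic energy with zero-point energy above the complex of the two partners at ωB97M-V/def2-TZVP//B3LYP-D3(BJ)/def2-SVP in the gas phase that comes to 13.3 kcal/mol. And the step ends with a reaction energy in electronic energy with zero-point energy between the minima at the two ends of the path at ωB97M-V/def2-TZVP//B3LYP-D3(BJ)/def2-SVP in the gas phase that comes to -51.1 kcal/mol.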